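Question: how does `NCCC(N)N=O` break up into `NC1CN1O` and `C=N`, what does the saddle point look like, and how high is the climb?

The forecaster could see the drawn structures, the list of bonds that change, and the method and medium in which the answer was wanted; it could see no energy, no length and no bond order. The structures themselves say this much. In `NC([N:5]=[O:2])[CH2:3][CH2:8][NH2:4]>>NC1[N:5]([OH:2])[CH2:3]1.[NH:4]=[CH2:8]` the amine hydrogen H4 leaves N4 and ends on the nitroso oxygen O2. The carbon-carbon bond C3-C8 breaks, and C3-N5 forms, which closes a ring of three atoms in the product. C8-N4 rises to a double bond in the small fragment that departs, and N5-O2 drops to a single bond. At the transition state the reacting atoms form a ring of six atoms.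

From this the forecaster reasoned toward a costly step. It reasoned that two strong single bonds and the pi bond of the nitroso group would be given up for a set of new bonds that should repay less. The forecaster judged that the small ring would weaken the new carbon-nitrogen single bond. The forecaster thought that fragmentations of this six-centre kind already ask for a high barrier, and it reasoned that the small ring would push the value up further. The forecaster argued that the amino group next to the nitroso group might help the ring closure, but it thought that this help would not remove the main costs. Since the forecaster judged the balance of bonds unfavourable, it expected a transition state on the product side, a late one. In such a transition state the hydrogen should have largely left N4, and it should stand close to O2; the forecaster accordingly pictured N4-H4 as strongly stretched and expected O2-H4 to be near its final length.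

Now the geometry of the optimised saddle point. The vibrational analysis there has a single imaginary frequency of 715i cm-1. The bond that the hydrogen leaves starts as N4-H4 at 1.02 Å at the reactant end of the path, and the saddle point has N4-H4 at 1.15 Å at the transition state. The forecast of 1.40 Å for N4-H4 came out 0.25 Å too long. The bond that the hydrogen makes appears as O2-H4 at 1.35 Å, on its way to O2-H4 at 0.99 Å at the product end of the path. For this distance, the blind forecast of 1.15 Å for O2-H4 at the transition state came out 0.20 Å too short. The heavy atoms come next: the carbon-carbon bond goes from C3-C8 at 1.54 Å at the reactant end of the path to C3-C8 at 2.47 Å at the transition state, and the ring-closing bond is found as C3-N5 at 1.89 Å, against C3-N5 at 1.47 Å at the product end of the path.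

How far has each bond come? A word on the measure: the charges are IAO charges and the bond orders are of Wiberg's kind, in the IAO basis, at B3LYP-D3(BJ)/def2-SVP. In these terms C3-C8 has covered 74% of the way to its product bond order at the transition state, and C3-N5 has covered 58% of the way to its product bond order. For the two bonds to hydrogen, O2-H4 has covered 40% of the way to its product bond order, and N4-H4 has covered 39% of the way to its product bond order. Along the whole way along the path the bonds change in one stage, and along the path C3-C8 changes before N4-H4. The motion at the very top is another matter: of the stretching of the four forming and breaking bonds in the imaginary mode, O2-H4 makes up 64%, and of the stretching of the four forming and breaking bonds in the imaginary mode, N4-H4 makes up 29%. Over all four bonds, on average the four forming and breaking bonds stand at 53% of their change in bond order at the transition state. On the position of the saddle point, the blind forecast that the transition state would be late does not hold: this is a central transition state.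

Last, the energies, with their convention: unless something else is named, an energy here is an electronic energy at M06-2X/def2-TZVP on geometries from B3LYP-D3(BJ)/def2-SVP in the gas phase, and a barrier is counted from the minimum at the reactant end of the path. The two ends of the path are separated by a reaction energy in electronic energy between the minima at the two ends of the path at M06-2X/def2-TZVP//B3LYP-D3(BJ)/def2-SVP in the gas phase that comes to 20.6 kcal/mol. On the geometry level itself the climb is a 57.2 kcal/mol barrier in electronic energy above the minimum at the reactant end of the path at B3LYP-D3(BJ)/def2-SVP in the gas phase. A second functional yields a 64.2 kcal/mol barrier in electronic energy above the minimum at the reactant end of the path at ωB97M-V/def2-TZVP//B3LYP-D3(BJ)/def2-SVP in the gas phase. The value to be judged is a 62.5 kcal/mol barrier in electronic energy above the minimum at the reactant end of the path at M06-2X/def2-TZVP//B3LYP-D3(BJ)/def2-SVP in the gas phase. The blind forecast of 50.0 kcal/mol for the barrier in electronic energy above the minimum at the reactant end of the path at M06-2X/def2-TZVP//B3LYP-D3(BJ)/def2-SVP in the gas phase came out 12.5 kcal/mol too low.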